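Student: Which bonds change in this step, and what does the calculation say of its reaction energy?

Tutor: The groups at the reacting atoms can be read off the drawing: `[CH2:3]=[O+:5][O-:6].CSc1ccc([CH:4]=[CH2:8])cc1>>CSc1ccc([C@@H:4]2[O:6][O:5][CH2:3][CH2:8]2)cc1`. The step drawn here, read from left to right, is a 1,3-dipolar cycloaddition of a carbonyl oxide to an alkene. The carbonyl oxide on the left has a methylene end at C3, double-bonded to O5. O5 bears a formal positive charge and the terminal oxygen, O6, a formal negative charge; neither oxygen carries a substituent. The alkene has a methylene end at C8. Its other carbon, C4, carries one hydrogen and a benzene ring with a methylthio group para to C4. Of the reacting carbons, C4 is the one with a substituent other than hydrogen. On the product side the two molecules have become one: a saturated ring of five atoms, three carbons and two neighbouring oxygens, a cyclic peroxide with the aryl group on one ring carbon. That carbon, C4, is drawn as a stereocentre with one configuration. Two bonds are new: C3-C8 joins the two methylene carbons, and O6-C4 joins the terminal oxygen to the carbon bearing the aryl group. C3-O5 drops to a single bond, and C8-C4 drops to a single bond. The formal charges on O5 and O6 are gone from the product as drawn. The geometries, the harmonic frequencies and the energies all come from one level, B3LYP-D3(BJ)/def2-SVP in the gas phase; in this class two molecules become one; a reaction energy here is the product side's energy less the reactant side's, taken between the separate, relaxed molecules of the two sides. This step's reaction energy is -65.5 kcal/mol in electronic energy and -60.4 kcal/mol with zero-point energy: a correction of +5.1 kcal/mol. Every vibration keeps some energy even at absolute zero, its zero-point energy; where two molecules join, part of their translation and rotation turns into new vibrations, which add to the product side's zero-point energy. Class aside, over 22,029 computed steps in which two molecules become one, none larger than 28 non-hydrogen atoms, the corrections have their median at +4.5 kcal/mol; +3.4 kcal/mol to +5.6 kcal/mol holds four in five; a step of an unknown class can go by this: add 4.5 kcal/mol to its electronic reaction energy, give or take 1.1 kcal/mol. That count is mostly of cycloadditions, though, and a whole class of any kind can lie outside its margin. Among 241 counted steps of this class the median correction is +5.1 kcal/mol; +4.5 kcal/mol to +5.5 kcal/mol holds four in five; the step told here stands inside that range. For a further step of the class: add 5.1 kcal/mol to its electronic reaction energy to obtain the one with zero-point energy; margin 0.6 kcal/mol (how far that range reaches from its median); it is the correction's spread that the margin measures: how accurate the reaction energy is at this level is another matter. For this step the count of molecules alone leads to -61.0 kcal/mol, the calculation to -60.4 kcal/mol: a gap of 0.6 kcal/mol, inside the count's margin of 1.1 kcal/mol. The class's rule on this step: -65.5 kcal/mol plus 5.1 kcal/mol gives -60.4 kcal/mol, which is the computed value to the tenth; here the class's rule comes nearer.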